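I begin with what flanks the moving bond in this molecule: `[cH:4]1ccnc2[c:3]1[c:5]([cH:8]cc2)-[n:9]1[c:2]([CH2:7]OC)c(C(=O)N/C(=N\[H])N)c[n:6]1`. That bond is N9-C5, and it joins a five-membered pyrazole to the carbocyclic ring of a quinoline. Next to the axis, C3 belongs to a fused ring, C8 bears a hydrogen, C2 bears a methylene carbon and N6 is bare. The methylene carbon also carries a methoxy group, and H7 is one of its hydrogens. H8 sits on C8. H4 sits on the pyridine ring carbon bonded to C3. The far side of the pyrazole carries a carbonyl linked to a guanidine, and I set that aside. No bond forms or breaks: this is a rotation about the bond that joins two aromatic rings, through the flat form. I follow the ring edges through that motion. Going through the plane brings C2 past C8 and N6 past C3. I want numbers for it. The energies and coordinates were computed with OrbMol v2, a neural network potential.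

The forecaster, shown only the drawing and the motion, took this passage for the kinder of the possible ones, with the substituted carbon meeting an ordinary ortho hydrogen and the bare nitrogen meeting the peri hydrogen. The methylene against H8 looked like the main cost, as in an ortho-methyl biaryl, though the five-membered ring splayed its substituent outward. The forecaster judged N6 against H4 mild, perhaps even faintly attractive, yet tight, for the peri hydrogen was held rigidly. A small return from conjugation in the flat form was counted, and the side chain was thought able to rotate its oxygen away while the bonds bent in-plane. The barrier was therefore put as modest. The start was pictured as strongly twisted but short of perpendicular, with the bare nitrogen side allowing some lean.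

Now I turn to the calculation. The potential approximates ωB97M-V with def2-TZVPD. I take the geometry at the top of the path and compare it with both ends. The angle between the two ring planes reads 12° in the transition structure, against about 65° before the turn and about 60° after the turn. At the saddle point the torsion angle C2-N9-C5-C3 comes to 166°. The guess for the twist at the start, 71°, lay about 6° too wide. Next I check the contacts on each edge. Where C2 passes C8, the nearest approach is H7···H8 at 1.77 Å. On the edge where N6 faces C3, the closest contact at the transition state is N6···H4 at 2.09 Å. Then I look at how the hinge holds. N9-C5 moves from 1.43 Å through 1.44 Å in the transition state to 1.43 Å. Before the turn the angle N6-N9-C5 is 120°, at the transition state 119°, after the turn 120°. Energy comes last. Energies are gas-phase electronic energy, measured from the starting form. I read a 13.9 kcal/mol barrier for this passage. The path began from one starting conformer. The guess for the barrier, 7.5 kcal/mol, lay 6.4 kcal/mol too low. The end lies at 0.1 kcal/mol against the start, which counts as level. I followed one passage of the ring past its neighbour. A second flat form, C2 beside C3, was left out.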